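Let us put the reaction on the board and read the groups off it: `C/[N:4]=[C:3](C)/[CH:1]=[C:8](/C1OCCO1)[CH3:6]>>C[NH:4]/[C:3](C)=[CH:1]\[C:8](C1OCCO1)=[CH2:6]`. N4 carries a methyl group and is double-bonded to C3, which bears a methyl group of its own. C3 is joined to C1, a carbon with one hydrogen, and C1 is double-bonded to C8. On C8 we find a dioxolane ring, attached through the carbon between its two oxygens, and the methyl carbon C6, which holds H6.

As drawn, from left to right, this step is a [1,5] sigmatropic shift of hydrogen from a methyl group, cis to the imine carbon and facing the lone pair of nitrogen, to the nitrogen of a 1-azadiene, giving a dienamine.

As drawn, H6-N4 forms and H6-C6 breaks. C3-N4 drops to a single bond, C1-C3 rises to a double bond, C8-C1 drops to a single bond and C6-C8 rises to a double bond.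

What would we forecast from these structures alone? The forecaster pictured one cyclic transition state with H6 bridging C6 and N4, and it concluded that no intermediate should appear. The forecaster reasoned that the lone pair of N4 would help accept the migrating hydrogen and that the cis geometry of the chain would help too. It expected a barrier somewhat below that of a purely carbon pentadiene shift. The forecaster argued that the barrier should still pay for a carbon-hydrogen bond largely broken at the transition state. It judged that the breaking and forming bonds should change in step. It expected a mildly uphill reaction, and it inferred that the transition state should lie near the middle of the path.

The setting, unless another is named: electronic energy, B3LYP-D3(BJ)/def2-SVP, the gas phase, with a barrier measured from the minimum at the reactant end of the path. Bond orders are Wiberg bond orders in the IAO basis and charges are IAO charges.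

Our eyes go to H6, between C6 and N4. Once 3% of the stretch of the path in which the bonds change lies behind, the electronic energy at B3LYP-D3(BJ)/def2-SVP in the gas phase has come to 8.8 kcal/mol above the minimum at the reactant end of the path; H6-N4 measures 1.92 Å (bond order 0.06), H6-C6 measures 1.10 Å (0.88).

Where does the transition state lie on this stretch? 43% of the stretch of the path in which the bonds change lies before the transition state.

How high does it stand? The calculation gives a barrier of 28.3 kcal/mol at ωB97M-V/def2-TZVP//B3LYP-D3(BJ)/def2-SVP in the gas phase, in electronic energy, above the minimum at the reactant end of the path. Beside that figure stands a barrier of 23.9 kcal/mol at B3LYP-D3(BJ)/def2-SVP in the gas phase, in electronic energy, above the minimum at the reactant end of the path. The blind forecast of 33.0 kcal/mol for the barrier in electronic energy above the minimum at the reactant end of the path at B3LYP-D3(BJ)/def2-SVP in the gas phase came out 9.1 kcal/mol too high.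

Do H6-C6 and H6-N4 change together or one after the other? The blind forecast that the two bonds would change together along the path is left without a verdict here.

Now the position of the saddle point. The blind forecast that the transition state would be central holds: the two forming and breaking bonds have made 52% of their change in bond order at the transition state, on average: by that measure (under 40% early, over 60% late) it is central; where it lies on the way, in per cent of the stretch, is another measure.

The blind forecast that the path would run in one stage holds: along the path the bonds change in one stage.

We turn to H6, N4 and C6 once more, on the other side of the saddle point. Once 74% of the stretch of the path in which the bonds change lies behind, the electronic energy at B3LYP-D3(BJ)/def2-SVP in the gas phase has come to 12.7 kcal/mol above the minimum at the reactant end of the path; H6-N4 measures 1.03 Å (bond order 0.79), H6-C6 measures 1.77 Å (0.10).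

The point at 74% of that stretch is not the path's end: its energy stands 11.3 kcal/mol above the minimum at the product end of the path. Computed, the step comes with a 1.4 kcal/mol reaction energy at B3LYP-D3(BJ)/def2-SVP in the gas phase, in electronic energy, between the minima at the two ends of the path.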